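Two bonds have to be made in `[CH:5]#[N+:7][O-:6].COC[C:4](C(F)F)=[O:9]>>COC[C@@:4]1(C(F)F)[O:6][N:7]=[CH:5][O:9]1`, C5-O9 and O6-C4, and what has to give is one bond order each in C5-N7 and O9-C4. The step drawn here, read from left to right, is a 1,3-dipolar cycloaddition of a nitrile oxide to a carbonyl group.

What are the two molecules? The one on the left is the nitrile oxide, a chain of three heavy atoms: C5, N7 and O6. C5 bears a single hydrogen, and a triple bond joins it to N7. N7 carries the formal positive charge and O6, at the end of the chain, the formal negative charge. And the partner? It is a ketone. Its carbonyl carbon C4 is doubly bonded to O9 and bears two groups, a difluoromethyl group and a methoxymethyl group.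

Which atoms meet? The carbon end of the nitrile oxide, C5, takes the carbonyl oxygen O9, and the oxygen end, O6, takes the carbonyl carbon C4. What happens to the multiple bonds? O9-C4 drops to a single bond. C5-N7, a triple bond as drawn, is left as a double bond. At the saddle point the reacting atoms form a ring of five atoms.

What comes out? A neutral ring of five atoms, C4, O6, N7, C5 and O9, with both formal charges gone. C4 now bears two ring oxygens beside its two groups, and it is drawn as a stereocentre with one configuration. C5 keeps its hydrogen and now bears O9.

Electronic energies in the gas phase, barriers from the separated molecules; both levels on geometries from B3LYP-D3(BJ)/def2-SVP. This step's barrier reads 10.3 kcal/mol at B3LYP-D3(BJ)/def2-SVP and 13.7 kcal/mol at B3LYP-D3(BJ)/def2-TZVP, a move by +3.4 kcal/mol. In its class, 47 steps computed alike, the same change comes to +2.7 kcal/mol in the median and to between +1.5 kcal/mol and +3.6 kcal/mol in eight of ten: this step lies inside that span. A next step of this class computed alike: its barrier at B3LYP-D3(BJ)/def2-SVP plus the class's median, give or take 1.2 kcal/mol, is what to expect at B3LYP-D3(BJ)/def2-TZVP: it held in eight of ten or more of these steps. On this step itself 10.3 kcal/mol with the median added gives 13.0 kcal/mol, 0.7 kcal/mol from the 13.7 kcal/mol at B3LYP-D3(BJ)/def2-TZVP: within that allowance; taken as it is, the barrier at B3LYP-D3(BJ)/def2-SVP misses that at B3LYP-D3(BJ)/def2-TZVP by 3.4 kcal/mol; this step is one of the 47 steps counted.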